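Start with the groups at the reacting atoms of `[CH:7]#[N+:5][CH2-:4].C/[CH:2]=[CH:8]/C>>C[C@@H:2]1[CH:7]=[N:5][CH2:4][C@H:8]1C`: C2 and C8 each carry one methyl group and one hydrogen, C7 carries one hydrogen, and C4 carries two. As drawn, from left to right, this step is a 1,3-dipolar cycloaddition of a nitrile ylide to an alkene. What is each molecule? The ylide is a three-atom chain: C7 has a triple bond to N5, N5 bears the formal positive charge, and C4, a methylene end, bears the formal negative charge. The alkene has its two methyl groups trans across the double bond between C2 and C8. Which bonds change? C7-C2 forms, C4-C8 forms, and C2-C8 drops to a single bond. And the triple bond of the ylide? The product has a double bond in its place, and neither formal charge remains. What you get is a five-membered ring of C2, C7, N5, C4 and C8, with stereocentres at C2 and C8. No structure was relaxed in a solvent model: each such model acts on the gas-phase geometries as they are; the level is B3LYP-D3(BJ)/def2-SVP throughout, and the kind of energy is electronic; as its zero a barrier has the separated molecules. This step has a barrier of 7.9 kcal/mol in the gas phase and one of 10.3 kcal/mol in a conductor-like polarizable continuum model of acetonitrile; that makes a shift of +2.4 kcal/mol. Looking at all 166 counted steps of this class, the median shift of the barrier is +1.8 kcal/mol; eight of ten lie between +0.8 kcal/mol and +2.7 kcal/mol; this step is one of the counted; it lies within that span. Turning to a further step of this class, the barrier in the conductor-like model of acetonitrile is estimated as the one in the gas phase plus 1.8 kcal/mol, plus or minus 1.0 kcal/mol, the farthest that the span runs from its median; such a margin leaves the continuum model's own error aside; with 1.0 kcal/mol of margin on 1.8 kcal/mol, eight cases of ten share the sign of the shift, while its size runs from +0.8 kcal/mol to +2.7 kcal/mol. Worked through for this step, 7.9 kcal/mol plus 1.8 kcal/mol equals 9.7 kcal/mol, beside 10.3 kcal/mol computed in the conductor-like model of acetonitrile; the two lie 0.6 kcal/mol apart, inside the margin; with nothing added the gap would be 2.4 kcal/mol.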